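How high is the barrier of the step `C[C@:3]1([CH:9]=O)[CH:5]=[CH:4][CH:6]=[C:2]1c1ccccc1Cl>>C[C:3]1=[C:2](c2ccccc2Cl)[CH:6]=[CH:4][C@@H:5]1[CH:9]=O`, and what does its transition state look like?

The forecaster pictured C9 bridging C3 and C5 at the transition state while the ring reorganised around it. The step drawn here, read from left to right, is a [1,5]-sigmatropic shift of an acyl group around a cyclopentadiene ring. In the reactant as drawn, C3 is the saturated ring carbon and bears a methyl group and the formyl group, whose carbon is C9. C5-C4 and C6-C2 are the double bonds of the ring, and C2 carries the chlorophenyl group. In the product C9 sits on C5, and C3-C2 and C4-C6 are the double bonds of the ring.

The forecaster reasoned that the formyl group should be a good migrating group. Its carbon-oxygen pi bond would accept electron density from the ring pi system as C9 passed from C3 to C5, and that should lower the barrier. The forecaster judged that the substituents should favour the direction written. The quaternary centre at C3 would give way to a saturated C5 bearing only the formyl group. The methyl group would end on a trigonal carbon, and the aryl ring would be conjugated through the new diene. The forecaster concluded that the step should be clearly downhill. The forecaster reasoned that the transition state should therefore lie early on the reaction coordinate. It guessed a figure for the barrier and a figure for each of C9-C3 and C9-C5 at that point.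

The calculation locates a saddle point with a single imaginary frequency of 472i cm-1. In that mode, C9-C5 makes up 52% of the stretching of the two forming and breaking bonds in the imaginary mode, and C9-C3 makes up 48% of the stretching of the two forming and breaking bonds in the imaginary mode. For the breaking bond, the optimised structures have a C9-C3 distance of 1.56 Å at the reactant end of the path and a C9-C3 distance of 1.87 Å at the transition state. The forecast of 2.10 Å for C9-C3 is 0.23 Å longer than the calculated value. The new bond stands at a C9-C5 distance of 1.86 Å. On this distance, the forecast of 2.28 Å for C9-C5 is 0.42 Å longer than the calculated value. Next comes a C9-C5 distance of 1.54 Å at the product end of the path.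

Now the height of the climb. Barriers are counted from the reactant at its lowest located minimum; unless something else is named they are given in electronic energy, in the gas phase, at ωB97M-V/def2-TZVP//B3LYP-D3(BJ)/def2-SVP. The step as a whole has a reaction energy in electronic energy between the separate, relaxed molecules of the two sides at ωB97M-V/def2-TZVP//B3LYP-D3(BJ)/def2-SVP in the gas phase that comes to -1.7 kcal/mol. The climb to the saddle point comes out as a 13.3 kcal/mol barrier in electronic energy above the reactant at its lowest located minimum at ωB97M-V/def2-TZVP//B3LYP-D3(BJ)/def2-SVP in the gas phase. The blind forecast of 22.0 kcal/mol for the barrier in electronic energy above the reactant at its lowest located minimum at ωB97M-V/def2-TZVP//B3LYP-D3(BJ)/def2-SVP in the gas phase lies 8.7 kcal/mol over the calculated value.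

What remains is the look of the transition state. The charges are IAO charges and the bond orders are of Wiberg's kind, in the IAO basis, at B3LYP-D3(BJ)/def2-SVP. Along the path the bonds change in one stage. The two bonds at C9 appear as C9-C3 with a bond order of 0.44 at the transition state and C9-C5 with a bond order of 0.45. Around the ring, the bonds to C2 appear as C3-C2 with a bond order of 1.25 and C6-C2 with a bond order of 1.39. The bonds to C4 appear as C4-C6 with a bond order of 1.44 and C5-C4 with a bond order of 1.31. In terms of progress, C9-C3 stands at 52% of its change in bond order, and C9-C5 stands at 45% of its change in bond order. The two forming and breaking bonds have made 49% of their change in bond order on average. The blind forecast that the transition state would be early does not hold: the saddle point is central.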